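Take the drawing first: `C1N(C(c2c(cc(cc2)Cl)Cl)=O)CC[N:3]([C@@H](c2ccccc2)C1)Cc1n(cnc1)Cc1ccc(C#N)cc1.[CH2:5](C=C)[Br:4]>>C=C[CH2:5][N@+:3]1(Cc2cncn2Cc2ccc(C#N)cc2)CCN(C(=O)c2ccc(Cl)cc2Cl)CC[C@@H]1c1ccccc1.[Br-:4]`. The substrate holds a ring of seven atoms, two of them nitrogen. One of these two is N3, and it carries three carbons: a ring methylene, the ring carbon that bears the phenyl group, and an outside methylene. That outside methylene joins N3 to the imidazole ring. The other ring nitrogen carries a carbonyl group with a dichlorophenyl ring on it. In the allyl bromide, C5 is a methylene with Br4 on one side and the vinyl group on the other. In the product, N3 bears four carbons and a positive formal charge, and Br4 stands alone as bromide. N3-C5 forms and C5-Br4 breaks. The drawing shows a halide displacement at carbon by a tertiary amine.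

How high is the barrier of this step? And which number is meant, when one saddle point can be quoted in different kinds of energy and from different zeros? For the first number, counting starts at the isolated molecules, in gas-phase electronic energy, unless noted. Both geometries and energies were taken from OrbMol v2, a neural network potential. The saddle point of this step carries a 22.4 kcal/mol barrier, in electronic energy, above the isolated molecules. The path started from a single initial conformer.

Now the kind of energy. The treatment of low modes after Grimme gives each vibration an entropy between that of a harmonic oscillator and that of a free rotor, closer to the rotor the softer the vibration, while zero-point energy and enthalpy stay harmonic. The barrier measured from the separated molecules climbs by 15.5 kcal/mol once free energy (298 K, 1 atm, Grimme's treatment of low modes) takes the place of electronic energy. The same saddle point then carries a 37.9 kcal/mol barrier, in free energy, above the separate molecules.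

With two reactants, a further question opens: from where is the barrier counted? From the complex of both partners the electronic barrier is 9.0 kcal/mol higher than from the separate molecules. On that count the saddle point carries a 31.4 kcal/mol barrier, in electronic energy, above the two partners' complex. Beside it stands a 32.7 kcal/mol barrier, in free energy, above the two partners' complex. The potential approximates ωB97M-V in def2-TZVPD.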